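Let us begin with what the forecaster had in front of it: the two structures, the bonds that change and what was asked, with no number from the calculation and no view of the path. We write the same thing on the board: `O=C1CC[N+:8](=[CH2:9])[N-:1]1.CN(C)C(=O)C[C:4]#[CH:3]>>CN(C)C(=O)C[C:4]1=[CH:3][CH2:9][N:8]2CCC(=O)[N:1]21`. As drawn, from left to right, this step is a 1,3-dipolar cycloaddition of an azomethine imine to an alkyne. Partner A is `[CH2:9]=[N+:8]1CCC(=O)[N-:1]1`, which bears N1, N8 and C9, and partner B is `[CH:3]#[C:4]CC(=O)N(C)C`, which bears C3 and C4.

Let us read the drawing slowly. In partner A, N8 carries the positive formal charge and a double bond to the methylene carbon C9. N1 carries the negative formal charge and stands next to a carbonyl group in a five-membered ring. Partner B is a terminal alkyne: C3 is the terminal carbon, and C4 is the internal one, bearing a methylene that leads to the dimethylamide group. In the product, C9-C3 and N1-C4 are new bonds, C9-N8 drops to a single bond and C3-C4 drops to a double bond. The product carries a second five-membered ring, fused to the first.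

Now we follow the forecaster. The forecaster reasoned that the amide group one carbon away from the triple bond would exert little influence on it. The forecaster argued that C9 would be the strongly electrophilic end of partner A. It reasoned that the terminal carbon C3 would be the better donor. The forecaster expected C9-C3 to be the shorter of the two forming bonds at the saddle point. N1-C4 should trail, since it forms at the internal carbon with a nitrogen delocalized into the amide of its ring. Both bonds would stand well beyond their product lengths. The forecaster then reasoned that an alkyne should pay a larger distortion cost than an alkene, and it concluded with a figure for the climb above the complex of the two partners. The forecaster judged that the alkyne would have only begun to bend at the saddle point, and it concluded that the transition state would be central.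

We take the height of the climb first, and for that we need a convention. Unless the sentence names something else, read every energy as electronic energy at ωB97M-V/def2-TZVP on geometries from B3LYP-D3(BJ)/def2-SVP in the gas phase and every barrier as measured from the complex of the two partners. Over the saddle point the two partners face a 17.0 kcal/mol barrier at ωB97M-V/def2-TZVP//B3LYP-D3(BJ)/def2-SVP in the gas phase, in electronic energy, above the complex of the two partners. The blind forecast of 19.0 kcal/mol for the barrier in electronic energy above the complex of the two partners at ωB97M-V/def2-TZVP//B3LYP-D3(BJ)/def2-SVP in the gas phase was 2.0 kcal/mol too high, which counts as a hit. On the cost of reshaping, the electronic distortion energy of partner A at B3LYP-D3(BJ)/def2-SVP in the gas phase, 13.4 kcal/mol, and that of partner B, 12.8 kcal/mol, are about the same. Against those costs stands an electronic interaction energy of -29.7 kcal/mol between the two distorted partners at the transition state at B3LYP-D3(BJ)/def2-SVP in the gas phase. On the frontier orbitals, the gap from the HOMO of partner B to the LUMO of partner A at B3LYP-D3(BJ)/def2-SVP, 5.0 eV, is smaller than the gap from the HOMO of partner A to the LUMO of partner B at B3LYP-D3(BJ)/def2-SVP, 6.8 eV. Across the whole step we get a reaction energy of -47.6 kcal/mol at ωB97M-V/def2-TZVP//B3LYP-D3(BJ)/def2-SVP in the gas phase, in electronic energy, between the minima at the two ends of the path.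

Now the geometry. The new carbon-carbon bond ends as C9-C3 at 1.51 Å at the product end of the path, and the saddle point has C9-C3 at 2.09 Å at the transition state. The forecast of 2.20 Å for C9-C3 was 0.11 Å too long, which counts as a hit. The new carbon-nitrogen bond ends as N1-C4 at 1.40 Å at the product end of the path, and the saddle point has N1-C4 at 2.41 Å at the transition state. The forecast of 2.40 Å for N1-C4 was 0.01 Å too short, which counts as a hit.

Lengths are one measure, and we want a second one on the board. The bond orders are of Wiberg's kind, in the IAO basis and the charges are IAO charges, at B3LYP-D3(BJ)/def2-SVP. The saddle point carries a C9-C3 bond order of 0.39 at the transition state and an N1-C4 bond order of 0.22. The two multiple bonds of the partners show a C9-N8 bond order of 1.38 and a C3-C4 bond order of 2.49. Counted as progress, C9-C3 stands at 38% of its change in bond order, and N1-C4 stands at 20% of its change in bond order. On average the two forming bonds stand at 29% of their change in bond order. And so to the look of the saddle point as a whole: the blind forecast that the transition state would be central does not hold: the saddle point is early.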